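The forecaster had the drawn structures, the bonds that change, the level and the medium. It had no length, no charge and no energy from the calculation. The step it looked at is `CC(=O)[C:2]#[N+:7][N-:6]C.CO/[CH:3]=[CH:8]/C>>CO[C@H:3]1[C:2](C(C)=O)=[N:7][N:6](C)[C@@H:8]1C`. As drawn, from left to right, this step is a 1,3-dipolar cycloaddition of a nitrile imine to an alkene.

Who brings what? In the drawing, partner A is `C[N-:6][N+:7]#[C:2]C(C)=O`, which bears C2, N6 and N7, and partner B is `C/[CH:8]=[CH:3]/OC`, which bears C3 and C8. In the first of these, N7 stands between C2 and N6, with a formal positive charge on N7 and a formal negative charge on N6. C2 carries the acetyl group and N6 a methyl group. In the second, C3 carries the methoxy group and C8 a methyl group, and a double bond joins the two carbons. Two bonds form, C2-C3 and N6-C8, and they close a ring of five atoms: C2, N7, N6, C8 and C3.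

What should the barrier depend on? The forecaster reasoned that the acetyl group would draw electron density from C2 and make it the electrophilic end of partner A, while N6 would be the nucleophilic end. It reasoned that the methoxy group would make C8 the nucleophilic carbon of partner B and that C3 would be the site accepting electrons. The forecaster concluded that C2 meeting C3 and N6 meeting C8 would be the mismatched regiochemistry. It expected a barrier above that of a well-matched pair.

What should the saddle point look like? The forecaster reasoned that neither new bond would enjoy a strong pairing of donor and acceptor, so the two should form at only modestly different rates. It expected the carbon-carbon bond C2-C3 to be somewhat shorter than N6-C8. The forecaster judged that both partial bonds would still be long and that the transition state would be central, midway along the path.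

Now the calculation. The path runs in one stage. The finished ring holds C2-C3 at 1.52 Å at the product end of the path and N6-C8 at 1.47 Å.

What distances does the saddle point have? The optimised structure has C2-C3 at 2.26 Å at the transition state. The forecast of 2.20 Å for C2-C3 turned out 0.06 Å too short, which counts as a hit.

The bond to nitrogen comes next, with N6-C8 at 2.38 Å. The forecast of 2.35 Å for N6-C8 turned out 0.03 Å too short, which counts as a hit.

Energies are the next question. For all that follows, unless the sentence names something else, read every energy as electronic energy at ωB97M-V/def2-TZVP on geometries from B3LYP-D3(BJ)/def2-SVP in the gas phase and every barrier as measured from the complex of the two partners. On the frontier orbitals of the two partners, the gap from the HOMO of partner A to the LUMO of partner B at B3LYP-D3(BJ)/def2-SVP, 7.6 eV, is larger than the gap from the HOMO of partner B to the LUMO of partner A at B3LYP-D3(BJ)/def2-SVP, 4.4 eV. The second of these gaps joins the HOMO of partner B at -6.0 eV at B3LYP-D3(BJ)/def2-SVP and the LUMO of partner A at -1.5 eV at B3LYP-D3(BJ)/def2-SVP.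

How high is the climb? In the calculation, the barrier in electronic energy above the complex of the two partners in the gas phase, always with the saddle point and the minima on both sides as optimised at B3LYP-D3(BJ)/def2-SVP, comes to 13.5 kcal/mol at B3LYP-D3(BJ)/def2-SVP, 16.5 kcal/mol at B3LYP/6-31G(d), 15.6 kcal/mol at M06-2X/6-31G(d), 13.1 kcal/mol at PBE0-D3(BJ)/def2-SVP and 17.1 kcal/mol at ωB97M-V/def2-TZVP. The blind forecast of 15.0 kcal/mol for the barrier in electronic energy above the complex of the two partners at ωB97M-V/def2-TZVP//B3LYP-D3(BJ)/def2-SVP in the gas phase turned out 2.1 kcal/mol too low.

The step as a whole carries a reaction energy of -59.0 kcal/mol at ωB97M-V/def2-TZVP//B3LYP-D3(BJ)/def2-SVP in the gas phase, in electronic energy, between the minima at the two ends of the path.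

One question remains: where on the path does the saddle point stand? Here by bond order is meant the Wiberg bond order in the IAO basis, by charge the IAO charge, at B3LYP-D3(BJ)/def2-SVP. The bond order of C2-C3 at the transition state, 0.29, is larger than that of N6-C8, 0.22. The bonds inside the two partners show a bond order of 1.93 for C2-N7 at the transition state, a bond order of 1.55 for C3-C8 and a bond order of 1.49 for N6-N7. On charge, partner B has given up 0.08 e of charge at the transition state, and partner A has taken up 0.08 e of charge at the transition state. Measured against the product, C2-C3 has covered 29% of the way to its product bond order at the transition state, and N6-C8 has covered 23% of the way to its product bond order. On average the two forming bonds stand at 26% of their change in bond order. The blind forecast that the transition state would be central does not hold: this is an early transition state.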